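`C[C:2](=[O:10])[C:6](CC#N)=[C:3]=[O:7].FC(F)(F)[CH:1]=[O:4]>>C[C:2]1=[C:6](CC#N)[C:3](=[O:7])[O:4][C@@H:1](C(F)(F)F)[O:10]1`

`CC(C)C[C:6]([C:2](C)=[O:10])=[C:3]=[O:7].FC(F)(F)[CH:1]=[O:4]>>CC(C)C[C:6]1=[C:2](C)[O:10][C@@H:1](C(F)(F)F)[O:4][C:3]1=[O:7]`

The two reactions shown share their class: either one, taken from left to right as drawn, is a [4+2] cycloaddition of an alpha-oxoketene with a carbonyl compound to a 1,3-dioxin-4-one.

Both reactions share the same aldehyde and the same kind of ring on the right-hand side. On the left-hand side of each stand two separate molecules. One is the alpha-oxoketene, in which C6 carries the ketone carbon C2, with its oxygen O10 and a methyl group, and the ketene carbon C3, with its oxygen O7. The other is the aldehyde, whose carbon C1 bears a trifluoromethyl group and whose oxygen is O4. The right-hand side of each is a single molecule with a six-membered ring. That ring runs from C1 through O4, C3, C6, C2 and O10 back to C1, and O7 stands on C3 outside it. The right-hand side has two bonds that the left-hand side lacks: O10-C1 forms, and C3-O4 forms. O10-C2 drops to a single bond, C6-C3 drops to a single bond, and C1-O4 drops to a single bond. C2-C6 rises to a double bond inside the ring. The one group changed stands on C6: a cyanomethyl group in the cyanomethyl member, an isobutyl group in the isobutyl member. On the left-hand side it sits on the carbon between C2 and C3. On the right-hand side it sits on that same carbon, now a ring atom, directly on an atom whose bonds change.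

The four numbers rest on the structures optimised at B3LYP-D3(BJ)/def2-SVP, on which the harmonic frequencies are computed at the same level; lower means more negative or less positive, and a lower member is named only where the two differ by more than 1.0 kcal/mol; only the kind of energy changes; level and medium stay B3LYP-D3(BJ)/def2-SVP and the gas phase; one definition serves both members: right-hand side less left-hand side, taken between the separate, relaxed molecules of the two sides; each free energy is that of ideal gases at 1 atm and 298.15 K; two molecules end as one in both reactions: translation and rotation are given up for vibration, a loss of entropy that the free energy counts and the electronic energy does not.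

For the reaction energy in electronic energy the calculation returns -37.5 kcal/mol for the cyanomethyl member and -37.3 kcal/mol for the isobutyl member; with a difference of 0.2 kcal/mol no lower member is named.

The cyanomethyl member has a reaction energy of -17.1 kcal/mol in free energy, the isobutyl member one of -15.6 kcal/mol; the difference comes to 1.5 kcal/mol, and the lower value belongs to the cyanomethyl member.

Run the isobutyl member's reaction forwards and the cyanomethyl member's backwards, on paper: the energy of that exchange is the isobutyl member's reaction energy less the cyanomethyl member's.

As the kind of energy changes, the cyanomethyl member's reaction energy shifts by +20.4 kcal/mol, the isobutyl member's by +21.7 kcal/mol; that takes the difference from +0.2 kcal/mol to +1.5 kcal/mol: a change of 1.3 kcal/mol.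

The count for this class covers 824 pairs built from 468 reactions: a pair's difference changes by a median of 0.4 kcal/mol, against 19.7 kcal/mol for a reaction energy alone, both as sizes; in eight pairs out of ten the change is 0.8 kcal/mol or less; of 551 pairs with a lower member in electronic energy, that member is still the lower in free energy in 498, the other one in 3, and the call is too close in 50; the pairs counted for the class include this pair.

Given a further pair from this class, the difference in electronic energy is kept as the estimate in free energy, with 0.8 kcal/mol either way covering eight cases out of ten; the ranking is kept in 498 of 551 ranked pairs; for a single reaction energy the median shift is 19.7 kcal/mol: at least twice a difference's 0.4 kcal/mol; agreement between the two settings is counted; the accuracy of the harmonic treatment is a separate matter.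

This pair's own difference changes by 1.3 kcal/mol between the two settings, outside the rule's 0.8 kcal/mol; and a ranking is possible in free energy (the cyanomethyl member lower) but not in electronic energy.

How often such an estimate holds was counted on some computed cases of the class; for further cases it may hold less often.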